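A: The bonds to make and to break both stand at silicon, and the reaction as drawn is `C[Si:5](C)(C)[N:3]1C[C@H](C2CC2)[C:1]1=[O:6]>>C[Si:5](C)(C)[O:6][C:1]1=[N:3]C[C@@H]1C1CC1`. Si5-O6 forms and Si5-N3 breaks.

B: So the trimethylsilyl group trades nitrogen for oxygen as its partner. What happens to the atoms on either side of that exchange?

A: They answer through C1. N3-C1 rises to a double bond, and C1-O6 drops to a single bond.

B: Count them for me. How many bonds form, how many break, and how many change only in order?

A: One forms, one breaks, and two change in order.

B: Which atoms lie between the old partner of silicon and the new one?

A: One atom, C1. N3 and O6 are both bonded to it, so the shift of Si5 spans a single carbon.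

B: And the ring?

A: The reactant has a four-membered ring of N3, C1, the carbon bearing the cyclopropyl group and a methylene carbon. The product keeps those four ring atoms, and the double bond at C1 now lies inside the ring, where the reactant has it outside, on O6.

B: What does each heteroatom carry on the two sides?

A: In the reactant N3 has three neighbours, Si5, C1 and the methylene carbon, and O6 has one, C1. In the product N3 has two neighbours, C1 and the methylene carbon, and O6 has two, C1 and Si5.

B: And the groups away from the reacting atoms?

A: The three methyl groups stay on Si5 on both sides, and the cyclopropyl group stays on its ring carbon, next to C1, with its three-membered ring intact.

B: How high is the saddle point between these two structures?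

A: Each number in a solvent rests on single points at the gas-phase geometries, in electronic energy at B3LYP-D3(BJ)/def2-SVP, and is set against the gas phase; the barrier is counted from the minimum at the reactant end of the path; up to 0.5 kcal/mol counts as about the same. The calculation gives this step a barrier of 38.6 kcal/mol in the gas phase.

B: In the conductor-like model acetonitrile raises the barrier by 1.9 kcal/mol and toluene raises it by 1.0 kcal/mol.

A: In SMD acetonitrile raises the barrier by 1.4 kcal/mol and toluene raises it by 0.9 kcal/mol.

B: The conductor-like model and SMD lie within 0.5 kcal/mol of each other in the barrier, for each solvent.

A: By charge is meant the IAO charge.

B: The labelled atoms are C1, N3, O6 and Si5, as drawn in the reactant the carbonyl carbon, the ring nitrogen, the carbonyl oxygen and the silicon, and at them Si5-O6 forms, Si5-N3 breaks, N3-C1 rises to a double bond and C1-O6 drops to a single bond.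

A: The labelled atoms bear about as much charge, whatever its sign, at the transition state as at the reactant end of the path. In every 100 steps computed alike whose labelled atoms bear about as much charge, signs aside, at the transition state, acetonitrile in the conductor-like model lowers the barrier in 47, raises it in 18 and leaves it about the same in 35: this step belongs to the 18 with the higher barrier; in SMD acetonitrile raises this step's barrier.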